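I begin with what the forecaster could see. It had the two structures, the bonds that change, the level, the medium and the question. It could see no number from the calculation. I stand where it stood and take the step as drawn: `C[S:4][O:1][C@H:5](C)[C:9]#[C:7]Cc1ccccc1>>C[S@@:4](=[O:1])[C:7](Cc1ccccc1)=[C:9]=[CH:5]C`.

The step drawn here, read from left to right, is a [2,3]-sigmatropic rearrangement of a propargylic sulfenate to an allenyl sulfoxide.

I read the left side now. S4 carries a methyl group and is bonded to O1. O1 is bonded to C5. C5 carries a methyl group and a hydrogen, and it is joined to the alkyne carbon C9. C9 is triple-bonded to C7. C7 carries the benzyl group.

Now the right side. S4 is bonded to its methyl group, to O1 and to C7. C7, C9 and C5 make up the allene. C5 has lost its oxygen.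

I fix the bookkeeping before going on. C7-S4 forms. C5-O1 breaks. C9-C5 rises to a double bond. O1-S4 rises to a double bond. C7-C9 drops to a double bond. The reacting atoms S4, O1, C5, C9 and C7 make a ring of five atoms at the transition state.

Next I follow the forecaster's thinking. The forecaster reasoned that the sulfur-oxygen single bond of the reactant was weak. It expected the sulfoxide to be considerably more stable, so the step should run well downhill. The forecaster concluded that such a step would have an early transition state. The carbon-oxygen bond would be only moderately stretched at the saddle point. The new carbon-sulfur bond would still be long there. The forecaster reasoned that the methyl group on C5 would ease the breaking of the carbon-oxygen bond. It judged that the entropic cost would be modest. All of this should make the barrier low.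

That is the forecast. I turn to the calculation and take one question at a time.

The setting, unless another is named: free energy (harmonic, 1 M), ωB97M-V/def2-TZVP//B3LYP-D3(BJ)/def2-SVP, the gas phase, with a barrier measured from the minimum at the reactant end of the path.

The saddle point carries a single imaginary frequency of 271i cm-1. How high is the climb to it? The calculation gives a 20.6 kcal/mol barrier in free energy (harmonic, 1 M) above the minimum at the reactant end of the path at ωB97M-V/def2-TZVP//B3LYP-D3(BJ)/def2-SVP in the gas phase. The blind forecast of 16.0 kcal/mol for the barrier in free energy (harmonic, 1 M) above the minimum at the reactant end of the path at ωB97M-V/def2-TZVP//B3LYP-D3(BJ)/def2-SVP in the gas phase lies 4.6 kcal/mol under the calculated value.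

I settle the two ends of the path next. Between them stands a reaction energy that comes to -2.1 kcal/mol in free energy (harmonic, 1 M) between the minima at the two ends of the path at ωB97M-V/def2-TZVP//B3LYP-D3(BJ)/def2-SVP in the gas phase. At this level, and for these minima, the sulfoxide is not as stable relative to the sulfenate as the forecaster expected.

Now the geometry, one bond at a time. The bond that breaks starts from C5-O1 at 1.44 Å at the reactant end of the path. The optimised saddle point has C5-O1 at 1.96 Å at the transition state. The forecast of 1.92 Å for C5-O1 is 0.04 Å shorter than the calculated value and counts as a hit.

I move to the bond that forms. The product holds C7-S4 at 1.87 Å at the product end of the path. The saddle point holds C7-S4 at 2.30 Å at the transition state. The forecast of 2.40 Å for C7-S4 is 0.10 Å longer than the calculated value and counts as a hit.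

What moves in the imaginary mode? C7-S4 makes up 43% of the stretching of the two forming and breaking bonds in the imaginary mode, and C5-O1 makes up 57% of the stretching of the two forming and breaking bonds in the imaginary mode.

I need the electrons now. By bond order is meant the Wiberg bond order in the IAO basis, by charge the IAO charge, at B3LYP-D3(BJ)/def2-SVP.

I take sulfur and oxygen in turn. Sulfur has a charge of 0.32 e on S4 at the reactant end of the path, and the saddle point gives it a charge of 0.69 e on S4 at the transition state. Oxygen has a charge of -0.51 e on O1 at the reactant end of the path, and the saddle point gives it a charge of -0.69 e on O1 at the transition state.

Then the bonds that only change their order. The saddle point has a bond order of 1.41 for C9-C5, a bond order of 1.13 for O1-S4 and a bond order of 2.29 for C7-C9.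

Last question: what does the transition state look like? I start from the two bonds on the drawing. The saddle point has a bond order of 0.40 for C7-S4 and a bond order of 0.41 for C5-O1. C7-S4 stands at 51% of its change in bond order, and C5-O1 stands at 56% of its change in bond order. The two forming and breaking bonds have made 53% of their change in bond order on average. The calculation also assigns a synchronicity of 0.95 at the transition state. Along the path the bonds change in one stage. The blind forecast that the transition state would be early does not hold: this is a central transition state.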